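Student: In this acyl shift, which bond moves ahead of the other, and how high is the climb?

Let us begin with what the drawing shows. The reactant is `CC(=O)N/C(C)=C\O`, with labels `C[C:3](=O)[NH:1]/[C:2](C)=[CH:9]\O`. N1 bears a hydrogen and is bonded on one side to the acetyl carbon C3, which carries a methyl group and the carbonyl oxygen. On its other side N1 is bonded to C2, which carries a methyl group and is drawn with a double bond to C9. C9 bears a hydrogen and a hydroxyl group. The product is `[H]/[N:1]=[C:2](\C)[C@@H:9](O)[C:3](C)=O`. Comparing the two drawings gives the bookkeeping. C3-C9 forms. N1-C3 breaks. N1-C2 rises to a double bond. C2-C9 drops to a single bond. The acetyl group moves from nitrogen to carbon, and the reacting atoms N1, C2, C9 and C3 make a ring of four atoms at the transition state.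

A forecaster who saw only these structures worked as follows. The forecaster reasoned that the hydroxyl oxygen and the nitrogen both push electron density onto C9 (a mistake, as only the nitrogen does, while the hydroxyl oxygen pushes it onto C2), and that C3 is an electrophilic acyl carbon. It expected C9 to start bonding to C3 while the link from nitrogen to C3 was still largely intact. The nitrogen should then leave only once the new bond was substantially made. The forecaster pictured a single saddle point with two distinct stages of bond change. The forecaster thought that the tight four-membered arrangement gives poor overlap and that the amide's delocalisation has to be given up, so the barrier should be high. It expected some relief from C9, which it took to be nucleophilic, and from the bond between nitrogen and the acyl carbon, mistaking this resonance-strengthened amide bond for a weak one. The forecaster judged that the saddle point would show a developed new bond beside an old bond just starting to stretch, so it guessed a central transition state.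

Now we walk the computed path from the reactant end. Two conventions are needed: charges are IAO charges and bond orders are Wiberg bond orders in the IAO basis. Also, unless something else is named, an energy here is an electronic energy at B3LYP-D3(BJ)/def2-SVP in the gas phase, and a barrier is counted from the minimum at the reactant end of the path.

At the start of the stretch, look at the gap between C3 and C9 and at the amide bond: 3% into the stretch of the path in which the bonds change, the electronic energy at B3LYP-D3(BJ)/def2-SVP in the gas phase stands at 29.7 kcal/mol above the minimum at the reactant end of the path; C3-C9 is 2.52 Å long (bond order 0.05), N1-C3 is 1.42 Å long (1.06).

Where on this stretch is the summit? In the calculation the transition state lies at 43% of the stretch of the path in which the bonds change. On the matter of its position, the blind forecast that the transition state would be central does not hold: judged by how far the bond changes have come, the transition state is early.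

How do the two bonds stand relative to each other there? The bond orders say that at the transition state, C3-C9 is further along than N1-C3. Their midpoints can be located too: C3-C9 is half changed at 43% of the stretch of the path in which the bonds change, and N1-C3 is half changed at 63% of that stretch. Concerning the sequence, the blind forecast that C3-C9 would change before N1-C3 along the path holds: along the path N1-C3 lags behind C3-C9. The forecast that the path would run in two stages does not hold: along the path the bonds change in one stage.

Next, the height of the summit. The path itself has a barrier in electronic energy above the minimum at the reactant end of the path at B3LYP-D3(BJ)/def2-SVP in the gas phase that comes to 56.4 kcal/mol. A single-point energy on the same geometries yields a barrier in electronic energy above the minimum at the reactant end of the path at ωB97M-V/def2-TZVP//B3LYP-D3(BJ)/def2-SVP in the gas phase that comes to 56.0 kcal/mol. As for the height, the blind forecast of 35.0 kcal/mol for the barrier in electronic energy above the minimum at the reactant end of the path at B3LYP-D3(BJ)/def2-SVP in the gas phase was 21.4 kcal/mol too low.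

Finally, go to the far end of the stretch and look again at the same two distances, now with the acetyl carbon attached to C9: 99% into the stretch of the path in which the bonds change, the electronic energy at B3LYP-D3(BJ)/def2-SVP in the gas phase stands at 24.6 kcal/mol above the minimum at the reactant end of the path; C3-C9 is 1.57 Å long (bond order 0.90), N1-C3 is 2.20 Å long (0.10).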